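Let us put on the board what the forecaster could see, and what it could see nothing of. It had the drawn structures, the list of bonds that change, and the question. It had none of the energies, distances or bond orders that came afterwards.

The reactant is `C[C@H]1CN(C)C1=O`, a four-membered ring holding an amide, with a methyl group on nitrogen and another on the ring carbon next to the carbonyl. With labels the step reads `C[C@H:3]1C[N:4]([CH3:9])[C:5]1=O>>C[C:3]1=[C:5]([O-])[N+:4](=[CH2:9])C1.[H][H]`. C3-H3 breaks, C9-H9 breaks, and H3-H9 forms, so dihydrogen leaves. What stays is `C=[N+]1CC(C)=C1[O-]`, drawn with a positive nitrogen and a negative oxygen. The reacting atoms close a ring of six at the transition state.

Now the reasoning from the structures alone. The forecaster reasoned that two strong bonds from carbon to hydrogen must be given up at once. It reasoned that they would have to stretch a long way while the new bond between the hydrogens still returned little. The forecaster judged that the product, a small ring with separated charges, should lie very high above the saturated reactant. It thought that the methyl group on C3 and the push through the amide would help only slightly. From this it expected a very high barrier. The forecaster argued that a climb of this kind should put the saddle point close to the product side. It expected C3-H3 to be stretched markedly there, and it expected H3-H9 to stand only slightly above its length in free dihydrogen.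

We turn to the geometry. The calculation starts from a C3-H3 distance of 1.10 Å at the reactant end of the path and a C9-H9 distance of 1.10 Å. At the saddle point it gives lengths of 0.91 Å for H3-H9 and 1.77 Å for C9-H9 and 1.72 Å for C3-H3 at the transition state. For reference, the calculation ends with an H3-H9 distance of 0.76 Å at the product end of the path.

How far along are the bonds? A word on terms: by bond order is meant the Wiberg bond order in the IAO basis, by charge the IAO charge, at B3LYP-D3(BJ)/def2-SVP. The calculation finds that on average the three forming and breaking bonds stand at 69% of their change in bond order at the transition state. Between the two bonds to carbon, the bond order of C9-H9 at the transition state, 0.29, and that of C3-H3, 0.27, are about the same. The new bond shows a bond order of 0.63 for H3-H9 at the transition state. Within the amide the calculation gives a bond order of 1.44 for N4-C9 and a bond order of 0.86 for N4-C5. As for the course of events, the path runs in one stage, and along the path C3-H3 and C9-H9 change together.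

Next the energies, and a convention for them: energies are given in electronic energy at ωB97M-V/def2-TZVP//B3LYP-D3(BJ)/def2-SVP in the gas phase, unless something else is named, and a barrier is counted from the minimum at the reactant end of the path. For the climb the calculation gives a barrier of 90.4 kcal/mol in electronic energy above the minimum at the reactant end of the path at ωB97M-V/def2-TZVP//B3LYP-D3(BJ)/def2-SVP in the gas phase. Across the whole step it gives a reaction energy of 70.4 kcal/mol in electronic energy between the minima at the two ends of the path at ωB97M-V/def2-TZVP//B3LYP-D3(BJ)/def2-SVP in the gas phase.

Now we go through the guesses one at a time. On the height: the blind forecast of 82.0 kcal/mol for the barrier in electronic energy above the minimum at the reactant end of the path at ωB97M-V/def2-TZVP//B3LYP-D3(BJ)/def2-SVP in the gas phase came out 8.4 kcal/mol too low. On where the saddle point lies: the blind forecast that the transition state would be late holds: the saddle point is late. On the new bond: the blind forecast of 0.92 Å for H3-H9 at the transition state came out 0.01 Å too long, which counts as a hit. On the ring carbon's bond to hydrogen: the forecast of 1.50 Å for C3-H3 came out 0.22 Å too short.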